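`[H]/N=[C:6]([O:4]C)/[CH:1]=[CH:7]/C`

The ring of atoms in which the bonds change has four members at the saddle point, O4, C6, C1 and C7, in the reaction `[H]/N=[C:6]([O:4]C)/[CH:1]=[CH:7]/C>>C[O:4][CH:7](C)[CH:1]=[C:6]=N`. The class of this step gathers steps that start from one molecule, drawn from two public data sets and recomputed at one level, in each of which, as here, a carbon-oxygen bond forms, a carbon-oxygen bond breaks, a carbon-carbon single bond becomes a double bond and a carbon-carbon double bond becomes a single bond. The sorting looks at the changing bonds and at which of them share an atom, at nothing beyond in the molecule; the members hold up to 10 non-hydrogen atoms.

The reactant is an open-chain methyl imidate, and neither it nor the product carries a formal charge. Its carbon C6 has three partners: a nitrogen joined by a double bond, with one hydrogen on that nitrogen; the methoxy oxygen O4; and C1 of a propenyl group. C1 bears one hydrogen and is joined to C7 by a double bond. C7 bears one hydrogen and a methyl group.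

In the step, C7-O4 forms and C6-O4 breaks. C1 stands between these two carbons in the chain, and the methoxy group changes its carbon across it. C1-C7 drops to a single bond, and C6-C1 rises to a double bond. New in the product is a ketenimine unit, with C1, C6 and the nitrogen joined by two adjacent double bonds and C6 bearing no other group, while C7 bears the methoxy group as well as its methyl group and hydrogen.

The two barriers told here count from the minimum at the reactant end of the path; in this class one molecule passes through the saddle point; all at B3LYP-D3(BJ)/def2-SVP, geometries and harmonic frequencies too, as an ideal gas at 298.15 K and 1 atm. A free energy of activation holds more than the electronic barrier: the changes in zero-point energy and thermal enthalpy, and the entropy change times minus the temperature. This step's barrier is 66.0 kcal/mol in electronic energy and 63.4 kcal/mol in free energy: a correction of -2.6 kcal/mol. 284 of this class's steps give a median correction of -2.2 kcal/mol; their middle four fifths span -3.3 kcal/mol to -0.7 kcal/mol; the step told here lies inside that range. On a further step of the class take 2.2 kcal/mol off the electronic barrier and keep a margin of 1.5 kcal/mol: that held in at least four of five counted steps. Tried on this step: 66.0 kcal/mol with 2.2 kcal/mol taken off comes to 63.8 kcal/mol; the calculation gives 63.4 kcal/mol: 0.4 kcal/mol off, inside the margin.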